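Look at the bonds that have to be made and broken in `C=C/[CH:9]=[N+:3](/C)[CH2-:5].C[C:1]#[CH:6]>>C=C[C@@H:9]1[N:3](C)[CH2:5][CH:6]=[C:1]1C`. As drawn, from left to right, this step is a 1,3-dipolar cycloaddition of an azomethine ylide to an alkyne. Two bonds have to be made: C9-C1 and C5-C6. What has to be broken? As drawn, no bond disappears outright. C9-N3 drops to a single bond, and C1-C6 drops to a double bond.

Now take the molecule on the left. What sits at its reacting atoms? C9 carries one hydrogen and a vinyl group and is joined to N3 by a double bond. N3 carries a methyl group and a positive formal charge. C5 is a methylene end with a negative formal charge. The molecule is neutral overall, with its two charges on neighbouring atoms. The double bond of the vinyl group is drawn in both the reactant and the product, and it is on neither list of changes.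

And the second molecule? It is propyne: C1 carries the methyl group, and C6 is the terminal carbon with its one hydrogen. Which end goes where? You can read that off the labels: C9, the carbon with the vinyl group, binds C1, the carbon with the methyl group, and C5, the methylene end, binds C6, the carbon with the hydrogen.

What is new in the product? It has a neutral five-membered ring containing N3, with a double bond between C1 and C6. C9 is now a stereocentre bearing the vinyl group and one hydrogen, and both formal charges are gone.

On geometries from B3LYP-D3(BJ)/def2-SVP throughout: electronic energies in the gas phase, with barriers from the complex of the two partners. The barriers here count from the complex to which the two molecules first bind: at B3LYP-D3(BJ)/def2-SVP it lies 6.2 kcal/mol below them, and from them the barrier would read -0.2 kcal/mol, a negative number. The depth of the complex is no sharp number here: in a double-zeta basis close partners borrow each other's basis functions, and that lowers both the complex and the transition state by a few kcal/mol against the separated molecules. The barrier of this step: 6.0 kcal/mol at B3LYP-D3(BJ)/def2-SVP; 7.7 kcal/mol at B3LYP-D3(BJ)/def2-TZVP; the move, +1.7 kcal/mol. Eight of ten of the 137 steps of its class computed alike show a move between +0.2 kcal/mol and +1.4 kcal/mol, with a median of +0.9 kcal/mol: this step lies over the upper end of that span. Add the class's median to a barrier at B3LYP-D3(BJ)/def2-SVP: in eight of ten or more of these steps the sum lay within 0.7 kcal/mol of the barrier at B3LYP-D3(BJ)/def2-TZVP; on a next step of the class allow for as much. For this step the sum did not come within the allowance: 6.9 kcal/mol, 0.8 kcal/mol from its barrier at B3LYP-D3(BJ)/def2-TZVP; without the median added the miss is 1.7 kcal/mol; this step is itself among the 137 steps counted.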